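I start with what the forecaster could see: the two drawn molecules, the product, the bonds that change, the level and the medium. It could see no length, no energy, no bond order. Let me put myself in the same seat.

The reaction is `CO[c:1]1o[cH:4][cH:8][cH:7]1.O=C[C:9](Br)=[CH2:6]>>CO[C@@:1]12O[C@@H:4]([CH:8]=[CH:7]1)[C@@:9](Br)(C=O)[CH2:6]2`. To fix names, partner A is `CO[c:1]1[cH:7][cH:8][cH:4]o1`, which bears C1, C4, C7 and C8, and partner B is `[CH2:6]=[C:9](Br)C=O`, which bears C6 and C9. The furan ring has five atoms. C1 carries the methoxy group, and C4 is the other carbon next to the ring oxygen. In the other molecule C6 is a bare methylene end, and C9 carries the bromine and the aldehyde group. Two new bonds appear, C1-C6 forms and C4-C9 forms, and the reacting atoms make a ring of six atoms at the transition state, which is endo and has the aldehyde carbonyl group s-cis to the reacting double bond beside it.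

Now the reasoning from the structures alone. The forecaster thought that the methoxy group and the ring oxygen push electron density toward C4. It reasoned that the aldehyde group and the bromine make C6 the electron-hungry end of the double bond. To the forecaster the pairing asked about should therefore pass over the natural electronic match, and that should cost some barrier. The forecaster argued that C1-C6 would be easy to close at a bare methylene, and that the negative charge left on C9 would be taken care of by the aldehyde group and the bromine. The forecaster expected C4-C9 to trail, since C9 would be turning into a carbon with four non-hydrogen neighbours. It guessed C1-C6 as the clearly shorter of the two contacts. On the energy, the forecaster reasoned that a furan should be a reluctant diene, but that the methoxy group and the doubly substituted double bond would help. With both contacts still long, it expected a saddle point neither near the start nor near the end.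

Now I go through what was found, one item after the other. Geometry comes before energy. I look at the methylene end, where the optimised saddle point has C1-C6 at 1.93 Å at the transition state. On this distance, the forecast of 2.15 Å for C1-C6 came out 0.22 Å too long. I commit to that and move to the substituted end, which shows C4-C9 at 2.42 Å. The forecast of 2.55 Å for C4-C9 came out 0.13 Å too long, which counts as a hit.

How far have the two bonds come? I need a convention here: by bond order is meant the Wiberg bond order in the IAO basis, by charge the IAO charge, at B3LYP-D3(BJ)/def2-SVP. By that count C1-C6 has covered 56% of the way to its product bond order at the transition state, and C4-C9 has covered 28% of the way to its product bond order. The vibration that carries the system over the top is a single imaginary frequency of 457i cm-1, and within it C1-C6 makes up 73% of the stretching of the two forming bonds in the imaginary mode. What does the pair of bonds give as a whole? In the calculation on average the two forming bonds stand at 42% of their change in bond order at the transition state. As to where the saddle point lies on the way, the blind forecast that the transition state would be central holds: the transition state is central.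

What is left is the height. A word on bookkeeping before any energy: barriers are counted from the separated molecules; unless something else is named they are given in electronic energy, in the gas phase, at ωB97M-V/def2-TZVP//B3LYP-D3(BJ)/def2-SVP. I check the charge flow, and partner A has given up 0.27 e of charge at the transition state. Then I split the climb into its parts: the 22.4 kcal/mol of electronic energy to distort partner A, the 14.3 kcal/mol of electronic energy to distort partner B and the electronic interaction energy of -25.6 kcal/mol between them add up to the barrier of 11.1 kcal/mol in electronic energy above the separated molecules at B3LYP-D3(BJ)/def2-SVP in the gas phase. That was the level of the geometry. For the height I turn to the level the question was put at, and the computed result is a barrier in electronic energy above the separated molecules at ωB97M-V/def2-TZVP//B3LYP-D3(BJ)/def2-SVP in the gas phase that comes to 16.0 kcal/mol. Set against that number, the blind forecast of 15.0 kcal/mol for the barrier in electronic energy above the separated molecules at ωB97M-V/def2-TZVP//B3LYP-D3(BJ)/def2-SVP in the gas phase came out 1.0 kcal/mol too low, which counts as a hit.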